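The bonds to be made in `CO[c:1]1[cH:6][cH:4]o[cH:7]1.[CH2:2]=[O:9]>>CO[C:1]1=[CH:6][C@H:4]2O[C@@H:7]1[CH2:2][O:9]2` are C7-C2 and C4-O9; none is drawn as breaking. As drawn, from left to right, this step is a hetero-Diels-Alder reaction of a diene with a heterodienophile. The diene is the methoxyfuran `CO[c:1]1[cH:6][cH:4]o[cH:7]1`, whose five-membered ring holds C7, C1, C6, C4 and one oxygen, with double bonds C7-C1 and C6-C4 in its alternating drawing. The heterodienophile is formaldehyde, `[CH2:2]=[O:9]`, with its double bond C2-O9 and two hydrogens on C2. C7 and C4, the ends of the diene, each carry one hydrogen and are both bonded to the ring oxygen; the methoxy group stands on C1, next to C7, and C6 carries one hydrogen. C2-O9, C7-C1 and C6-C4 each drop to a single bond, and C1-C6 rises to a double bond. The product `CO[C:1]1=[CH:6][C@@H:4]2[O:9][CH2:2][C@H:7]1O2` has a new six-membered ring of C7, C2, O9, C4, C6 and C1, bridged between C7 and C4 by the furan oxygen; C7 now bears C2, and C4 bears O9. Both barriers count from the separated molecules, at B3LYP-D3(BJ)/def2-SVP, with geometries and harmonic frequencies of that level, as ideal gases at 298.15 K and 1 atm each; in this class two molecules meet at the saddle point. A free energy of activation holds more than the electronic barrier: the changes in zero-point energy and thermal enthalpy, and the entropy change times minus the temperature. A correction of +14.4 kcal/mol leads from this step's barrier of 14.6 kcal/mol in electronic energy to 29.0 kcal/mol in free energy. Two molecules become one unit at the saddle point, so free motion turns into vibration: the entropy term alone comes to +13.0 kcal/mol. 630 steps counted for the class: a median correction of +15.1 kcal/mol, four in five between +14.2 kcal/mol and +15.9 kcal/mol; this step's correction lies inside that range. With 15.1 kcal/mol added, the electronic barrier met the barrier in free energy within 0.9 kcal/mol in at least four of five counted steps; the same serves for a further step of the class. On this step the rule predicts 29.7 kcal/mol, the calculation finds 29.0 kcal/mol, 0.7 kcal/mol away, inside the margin.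

How often such an estimate holds was counted on some computed cases of the class; for further cases it may hold less often.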